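In `C[N:3]=[N+:7]=[N-:4].COC[C:6]1=[CH:9]CCC1>>COC[C@:6]12CCC[C@H:9]1[N:4]=[N:7][N:3]2C`, a methyl group sits on N3 at one end of the azide, N4 at the other end bears the formal negative charge, and N7 between them bears the formal positive charge. On the alkene, C6 carries a methoxymethyl group and C9 a single hydrogen, and both carbons belong to a five-membered carbocycle. The drawing pairs the methyl-bearing N3 with the substituted C6 and the terminal N4 with C9: N3-C6 forms, N4-C9 forms, N3-N7 drops to a single bond and C6-C9 drops to a single bond. In the product, C6 is a quaternary ring-fusion carbon, and a new five-membered ring holds N3, N7, N4, C9 and C6.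

As drawn, from left to right, this step is a 1,3-dipolar cycloaddition of an azide to an alkene.

At the saddle point the reacting atoms form a ring of five atoms. That saddle point and the minima on both sides were optimised at B3LYP-D3(BJ)/def2-SVP in the gas phase, and each other level in this discussion is a single point on those geometries. How high is the barrier at the level of the geometry? What does each single point do to that number, and what energy does each level assign to the whole step? Unless something else is named, barriers are counted from the separated molecules and given in electronic energy, in the gas phase, at B3LYP-D3(BJ)/def2-SVP.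

The shifts come first. With the basis set replaced, going from B3LYP-D3(BJ)/def2-SVP to B3LYP-D3(BJ)/6-31G(d)//B3LYP-D3(BJ)/def2-SVP, in electronic energy in the gas phase, moves the barrier, counted from the separated molecules, by 0.6 kcal/mol: the two values count as about the same. The next level differs in functional and basis set alike: going from B3LYP-D3(BJ)/def2-SVP to M06-2X/6-31G(d)//B3LYP-D3(BJ)/def2-SVP, in electronic energy in the gas phase, raises the barrier, counted from the separated molecules, by 3.4 kcal/mol. Back on the basis set of the geometry, with another functional, going from B3LYP-D3(BJ)/def2-SVP to PBE0-D3(BJ)/def2-SVP//B3LYP-D3(BJ)/def2-SVP, in electronic energy in the gas phase, moves the barrier, counted from the separated molecules, by 0.2 kcal/mol: the two values count as about the same. The last level again differs in both: going from B3LYP-D3(BJ)/def2-SVP to ωB97M-V/def2-TZVP//B3LYP-D3(BJ)/def2-SVP, in electronic energy in the gas phase, raises the barrier, counted from the separated molecules, by 6.4 kcal/mol.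

As for the barriers themselves, keeping the structures of the saddle point and of the minima on both sides as B3LYP-D3(BJ)/def2-SVP gave them, the barrier in electronic energy above the separated molecules in the gas phase is 11.4 kcal/mol at B3LYP-D3(BJ)/def2-SVP, 10.8 kcal/mol at B3LYP-D3(BJ)/6-31G(d), 14.8 kcal/mol at M06-2X/6-31G(d), 11.6 kcal/mol at PBE0-D3(BJ)/def2-SVP and 17.8 kcal/mol at ωB97M-V/def2-TZVP.

Now the step as a whole, from the separate reactants to the fused bicyclic product. The level of the geometry gives a reaction energy of -33.0 kcal/mol at B3LYP-D3(BJ)/def2-SVP in the gas phase, in electronic energy, between the separate, relaxed molecules of the two sides. The first two single points give a reaction energy of -33.4 kcal/mol at B3LYP-D3(BJ)/6-31G(d)//B3LYP-D3(BJ)/def2-SVP in the gas phase, in electronic energy, between the separate, relaxed molecules of the two sides and a reaction energy of -39.5 kcal/mol at M06-2X/6-31G(d)//B3LYP-D3(BJ)/def2-SVP in the gas phase, in electronic energy, between the separate, relaxed molecules of the two sides. The remaining two give a reaction energy of -40.3 kcal/mol at PBE0-D3(BJ)/def2-SVP//B3LYP-D3(BJ)/def2-SVP in the gas phase, in electronic energy, between the separate, relaxed molecules of the two sides and a reaction energy of -35.2 kcal/mol at ωB97M-V/def2-TZVP//B3LYP-D3(BJ)/def2-SVP in the gas phase, in electronic energy, between the separate, relaxed molecules of the two sides.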